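The bonds to make and break stand in `C[N:2]([SiH3:6])[C:4](c1ccc(Br)cc1)=[O:3]>>C/[N:2]=[C:4](\c1ccc(Br)cc1)[O:3][SiH3:6]`: Si6-O3 forms and Si6-N2 breaks. N2-C4 rises to a double bond and C4-O3 drops to a single bond. N2 keeps its methyl group. C4 keeps its bromophenyl ring. The silicon moves from N2 to O3, two atoms joined through C4. The step drawn here, read from left to right, is a 1,3-shift of a silyl group from nitrogen to oxygen.

I set out my questions now. How high is the climb to the saddle point? Which number do I mean when I say the barrier? How far does that number move with the kind of energy, with the level and with the medium? Where does the step end?

The level is ωB97M-V/def2-TZVP//B3LYP-D3(BJ)/def2-SVP in the gas phase and the energies are given in electronic energy, unless something else is named; a barrier is counted from the reactant at its lowest located minimum. I begin with the bare electronic energy. The calculation gives a 10.1 kcal/mol barrier at ωB97M-V/def2-TZVP//B3LYP-D3(BJ)/def2-SVP in the gas phase, in electronic energy, above the reactant at its lowest located minimum.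

I take the next term. I note a 9.7 kcal/mol barrier at ωB97M-V/def2-TZVP//B3LYP-D3(BJ)/def2-SVP in the gas phase, in electronic energy with zero-point energy, above the reactant at its lowest located minimum. Going from electronic energy to electronic energy with zero-point energy at B3LYP-D3(BJ)/def2-SVP in the gas phase moves the barrier, counted from the reactant at its lowest located minimum, by 0.4 kcal/mol, which counts as about the same.

Enthalpy is my next stop. Here the step has a 9.2 kcal/mol barrier at ωB97M-V/def2-TZVP//B3LYP-D3(BJ)/def2-SVP in the gas phase, in enthalpy, above the reactant at its lowest located minimum. Going from electronic energy to enthalpy at B3LYP-D3(BJ)/def2-SVP in the gas phase moves the barrier, counted from the reactant at its lowest located minimum, by 0.9 kcal/mol, which counts as about the same.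

Now free energy. The free energy of activation is the difference in free energy between the saddle point and the reactant minimum. For this saddle point I find a 10.0 kcal/mol barrier at ωB97M-V/def2-TZVP//B3LYP-D3(BJ)/def2-SVP in the gas phase, in free energy (harmonic, 1 atm), above the reactant at its lowest located minimum. Going from electronic energy to free energy (harmonic, 1 atm) at B3LYP-D3(BJ)/def2-SVP in the gas phase moves the barrier, counted from the reactant at its lowest located minimum, by 0.1 kcal/mol, which counts as about the same.

I change the treatment of the low modes. With that treatment I write down a 10.0 kcal/mol barrier at ωB97M-V/def2-TZVP//B3LYP-D3(BJ)/def2-SVP in the gas phase, in free energy (low modes after Grimme, 1 atm), above the reactant at its lowest located minimum.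

The standard state is my last switch. With harmonic modes I have a 10.0 kcal/mol barrier at ωB97M-V/def2-TZVP//B3LYP-D3(BJ)/def2-SVP in the gas phase, in free energy (harmonic, 1 M), above the reactant at its lowest located minimum. With the low modes treated again, I have a 10.0 kcal/mol barrier at ωB97M-V/def2-TZVP//B3LYP-D3(BJ)/def2-SVP in the gas phase, in free energy (low modes after Grimme, 1 M), above the reactant at its lowest located minimum.

I turn to the level and keep the geometries. On the geometries optimised at B3LYP-D3(BJ)/def2-SVP, the saddle point's and those of the minima on both sides, the barrier in electronic energy above the reactant at its lowest located minimum in the gas phase comes to 11.7 kcal/mol at B3LYP-D3(BJ)/def2-SVP, 10.7 kcal/mol at B3LYP-D3(BJ)/6-31G(d), 10.8 kcal/mol at M06-2X/def2-TZVP, 10.3 kcal/mol at PBE0-D3(BJ)/def2-SVP and 10.1 kcal/mol at ωB97M-V/def2-TZVP. I check two of these against the geometry's own level. Set against B3LYP-D3(BJ)/def2-SVP, M06-2X/def2-TZVP//B3LYP-D3(BJ)/def2-SVP moves the barrier, counted from the reactant at its lowest located minimum, by 0.9 kcal/mol, which counts as about the same, both in electronic energy in the gas phase. Set against B3LYP-D3(BJ)/def2-SVP, PBE0-D3(BJ)/def2-SVP//B3LYP-D3(BJ)/def2-SVP lowers the barrier, counted from the reactant at its lowest located minimum, by 1.4 kcal/mol, both in electronic energy in the gas phase.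

The medium is the last thing I vary. I take one solvent with two continuum models, then a second solvent with two. At B3LYP-D3(BJ)/def2-SVP, in electronic energy, a conductor-like polarizable continuum model of acetonitrile in place of the gas phase moves the barrier, counted from the reactant at its lowest located minimum, by 0.4 kcal/mol, which counts as about the same. At B3LYP-D3(BJ)/def2-SVP, in electronic energy, the SMD (solvation model based on density) continuum model of acetonitrile in place of the gas phase moves the barrier, counted from the reactant at its lowest located minimum, by 0.1 kcal/mol, which counts as about the same. At B3LYP-D3(BJ)/def2-SVP, in electronic energy, a conductor-like polarizable continuum model of toluene in place of the gas phase moves the barrier, counted from the reactant at its lowest located minimum, by 0.2 kcal/mol, which counts as about the same. At B3LYP-D3(BJ)/def2-SVP, in electronic energy, the SMD (solvation model based on density) continuum model of toluene in place of the gas phase moves the barrier, counted from the reactant at its lowest located minimum, by 0.0 kcal/mol, which counts as about the same.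

Where does the step lead? The step has a reaction energy of 3.1 kcal/mol at ωB97M-V/def2-TZVP//B3LYP-D3(BJ)/def2-SVP in the gas phase, in electronic energy, between the minima at the two ends of the path. It also has a reaction energy of 4.7 kcal/mol at B3LYP-D3(BJ)/def2-SVP in the gas phase, in electronic energy, between the minima at the two ends of the path.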